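The question is which bonds change in `COc1cccc([C@@:9]2(C)[CH:7]=[CH:4][CH2:2][S:3]2(=O)=O)c1>>COc1cccc(/[C:9](C)=[CH:7]/[CH:4]=[CH2:2])c1.O=[S:3]=O`, and how high the barrier of this step is. C9 bears a methyl group and a methoxyphenyl ring, with the methoxy group meta to the point of attachment; S3, bonded to C9, bears two oxygens, each drawn with a double bond. The step drawn here, read from left to right, is a cheletropic loss of sulfur dioxide from a 3-sulfolene to a diene.

The reactant `COc1cccc([C@@:9]2(C)[CH:7]=[CH:4][CH2:2][S:3]2(=O)=O)c1` holds a five-membered ring of C9, C7, C4, C2 and S3. Four different groups sit on C9: the methyl group, the aryl ring, C7 and S3, and the drawing fixes the configuration at this carbon. C7 and C4 are the two carbons of the ring's double bond, and each bears one hydrogen. C2 is a methylene carbon between C4 and S3. Every atom in the drawing is neutral, and the aryl ring and its methoxy group take no part in the bond changes. Two bonds break, both at sulfur: C9-S3 breaks and C2-S3 breaks. S3 leaves the carbon chain with its two oxygens as `O=S=O`. The three carbon-carbon bonds of the chain all change order: C9-C7 rises to a double bond, C7-C4 drops to a single bond and C4-C2 rises to a double bond. The product `[CH2:2]=[CH:4]/[CH:7]=[C:9](\C)c1cccc(OC)c1` is an open-chain diene, in which C9 bears the methyl group and the aryl ring on its new double bond to C7, and C2 is a methylene end on its new double bond to C4.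

Gas phase, electronic energies, barriers from the reactant at its lowest located minimum; the geometries come from B3LYP-D3(BJ)/def2-SVP. +2.4 kcal/mol: by so much this step's barrier moves from M06-2X/def2-TZVP, 31.3 kcal/mol, to ωB97M-V/def2-TZVP, 33.7 kcal/mol. Of its class 477 steps are computed alike: for them that move has a median of +2.1 kcal/mol, and eight of ten lie between +1.7 kcal/mol and +2.7 kcal/mol: this step lies inside that span. For a next step of this class computed alike: add the class's median to the barrier at M06-2X/def2-TZVP and allow for 0.6 kcal/mol: so near the sum came to the barrier at ωB97M-V/def2-TZVP in eight of ten or more of these steps. For this step the sum is 33.4 kcal/mol and the barrier at ωB97M-V/def2-TZVP 33.7 kcal/mol: 0.3 kcal/mol apart, within the allowance.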